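`c1c(C)c(N2CCN(Cc3[c:8](c(cc(o3)CCl)=O)[O-:7])CC2)ccc1.[CH3:3][Br:2]`

Two bonds are at stake on our board: O7-C3 has to form and C3-Br2 has to break, in the step `c1c(C)c(N2CCN(Cc3[c:8](c(cc(o3)CCl)=O)[O-:7])CC2)ccc1.[CH3:3][Br:2]>>C(c1oc(cc([c:8]1[O:7][CH3:3])=O)CCl)N1CCN(CC1)c1c(cccc1)C.[Br-:2]`. What happens here is a displacement of halide from an alkyl halide by an aryloxide.

Let us read the partners. O7 sits on C8, a carbon of a six-membered ring that also holds a ring oxygen and a carbonyl group, and the carbonyl carbon is bonded directly to C8. The other neighbour of C8 carries the methylene that links the ring to a piperazine, whose far nitrogen bears a methylphenyl group. On the left of the arrow O7 holds the formal negative charge; on the right Br2 holds it, as bromide. C3 is a plain methyl carbon, with three hydrogens and Br2 as its only substituents. The substrate has a second carbon-halogen bond, in its chloromethyl group, and as drawn that one stays put.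

So what do we want to know? How far apart are O7 and C3 in the transition state, and how stretched is C3-Br2 there? How much bonding do those distances carry? Which partner gives electrons? And how large is the barrier?

We need the two reference pictures as well. The bromomethane has C3-Br2 of length 1.97 Å at the start of the path, and the product has O7-C3 at 1.43 Å at the path's product end. The saddle point shows lengths of 2.01 Å for O7-C3 and 2.39 Å for C3-Br2 in the transition state.

Now for the bonding in that picture. Note that GFN2-xTB yielded the Wiberg bond orders and the charges. We find O7-C3 with a bond order of 0.32 at the transition state and C3-Br2 with a bond order of 0.57. On the ring side of O7 stands C8-O7 with a bond order of 1.32.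

Turning to the electrons, the substrate has given up charge at the transition state, and the bromomethane has taken up charge at the saddle point.

That leaves the height. For energies we take the setting: gas-phase electronic energy, with barriers counted from the two partners' complex, save where noted. Both geometries and energies are those of OrbMol v2, a neural network potential. This step carries a barrier of 13.7 kcal/mol. One starting conformer underlies the barrier. The potential stands in for ωB97M-V in def2-TZVPD.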